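`C[C:9](O)=[O:3].C/[CH:5]=[CH:7]/O`

Start with the ring of four reacting atoms at the saddle point, C9, O3, C7 and C5, and see where you find them in the reaction `C[C:9](O)=[O:3].C/[CH:5]=[CH:7]/O>>C[C@@:9]1(O)[O:3][C@H:7](O)[C@H:5]1C`. This step is classed by the bonds that change in it: a carbon-carbon bond forms, a carbon-oxygen bond forms, a carbon-carbon double bond becomes a single bond and a carbon-oxygen double bond becomes a single bond; the other members are steps that start from two molecules, taken from a public data set and computed anew, that share this pattern. In the steps of one class the same bonds change and the same ones share an atom; the members have at most 10 non-hydrogen atoms.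

What are the two molecules you start from? One is acetic acid, `C[C:9](=[O:3])O`: C9 is its carbonyl carbon, bearing a methyl group and a hydroxyl group, and O3 is the oxygen double-bonded to C9. The other is an enol, `C/[CH:5]=[CH:7]/O`: C5 and C7 are the two carbons of its double bond, with a methyl group and a hydrogen on C5, and a hydroxyl group and a hydrogen on C7.

Which bonds change, then? C9-C5 forms, joining the carbonyl carbon of the acid to the methyl-bearing carbon of the enol. O3-C7 forms, joining the carbonyl oxygen to the hydroxyl-bearing carbon. C7-C5 drops to a single bond, and C9-O3 drops to a single bond.

What is new in the product, `C[C@@H:5]1[C@@H:7](O)[O:3][C@@:9]1(C)O`? You now have a saturated ring closed by those two new bonds. O3 has become the ring oxygen, with one single bond to C9 and one to C7, and C9, C7 and C5 are each a stereocentre as drawn.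

In this class two molecules meet at the saddle point; level, geometries and harmonic frequencies: B3LYP-D3(BJ)/def2-SVP; ideal gases, 298.15 K, 1 atm each; barriers count from the separated molecules. A Gibbs free energy of activation adds to the electronic barrier the changes in zero-point energy, thermal enthalpy and, times minus the temperature, entropy. In electronic energy the barrier is 48.7 kcal/mol, in free energy 63.0 kcal/mol: this step's correction comes to +14.3 kcal/mol. Taken alone the entropy term amounts to +14.2 kcal/mol; joining two freely moving molecules into one unit at the saddle point trades translation and rotation for vibration. Counted over 181 of the class's steps, the correction has a median of +13.7 kcal/mol; the middle four fifths reach from +12.1 kcal/mol to +15.3 kcal/mol; the step told here lies inside that range. To estimate a further step of this class, add 13.7 kcal/mol to its electronic barrier and expect to be within 1.6 kcal/mol, as for at least four in five counted steps. Here: 48.7 kcal/mol plus 13.7 kcal/mol makes 62.4 kcal/mol, against 63.0 kcal/mol computed: 0.6 kcal/mol apart, inside the margin.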